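On seeing the structures, the forecaster thought of a four-centre fragmentation of an amide. Let me put those structures in front of you. The reactant is `[H]/N=N\[C:1](=O)[NH:9][CH3:4]`, and the products are `[NH:9]=[CH2:4]` and `[H]/N=N\[CH:1]=O`. Read the labels with me. In the reactant, C1 is the carbonyl carbon, N9 is the nitrogen bonded to it, C4 is the methyl carbon on N9, and H4 is one of the hydrogens on C4. What must change between the two sides? C1-H4 forms, C4-H4 breaks, N9-C1 breaks, and C4-N9 rises to a double bond. The reacting atoms C1, N9, C4 and H4 make a ring of four atoms at the saddle point.

How did the forecaster get from there to a barrier? The forecaster reasoned that a strong amide bond and a bond from carbon to hydrogen, which it mistakenly called unactivated although that bond is α to the amide nitrogen, would both have to be given up before the new bonds returned much energy. It expected a very high barrier on those grounds. The forecaster argued that the diazenyl group on C1 would pull electrons away and make C1 a better acceptor for a hydrogen with hydride character. That should, it thought, take a little off the barrier of a simple amide.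

And the geometry? The forecaster pictured N9-C1 as substantially stretched at the transition state, with the nitrogen fragment expected to take on imine character. It expected H4 to bridge C4 and C1, partly bound to C4 and some distance short of its final place on C1. The forecaster judged that the heavy-atom bond would be largely broken, and it concluded that the transition state should be late.

The energies are electronic energies at B3LYP-D3/TZVP in the gas phase, each side as the set optimised it, each molecule on its own: the energies and the saddle point come from the RGD1 data set, which assigned the saddle point to this reaction with a trained classifier and reports no path followed from it at a DFT level. Ours are the bond orders (Wiberg, IAO basis) and the IAO charges, at B3LYP-D3(BJ)/def2-SVP on the set's geometries.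

Now take the saddle point bond by bond. Where does H4 sit relative to C1? The optimised structure has a C1-H4 distance of 1.25 Å at the transition state. The forecast of 1.50 Å for C1-H4 came out 0.25 Å too long. On the other side of the hydrogen you find a C4-H4 distance of 1.64 Å. Next look at the amide bond, for which the calculation finds an N9-C1 distance of 1.63 Å. As for that distance, the forecast of 2.00 Å for N9-C1 came out 0.37 Å too long.

Lengths are one measure; what do the bond orders say? For the two bonds to hydrogen, the saddle point shows a bond order of 0.58 for C1-H4 and a bond order of 0.24 for C4-H4. The two bonds to nitrogen come with a bond order of 0.69 for N9-C1 and a bond order of 1.24 for C4-N9. How far has each bond come? For the hydrogen: C1-H4 has made 64% of its change in bond order, and C4-H4 has made 74% of its change in bond order. For the amide bond, N9-C1 has made 45% of its change in bond order. At the transition state, C1-H4 is further along than N9-C1, and at the transition state, C4-H4 is further along than N9-C1. Over all of them, the three forming and breaking bonds have made 61% of their change in bond order on average at the transition state. On the position of the saddle point, the blind forecast that the transition state would be late holds: this is a late transition state.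

That leaves the energies. The two sides are separated by a reaction energy of 47.4 kcal/mol. For the way back the data set has a 48.5 kcal/mol reverse barrier above the separate products. And how high is the forward climb? It comes out as a barrier of 95.9 kcal/mol above the reactant. The blind forecast of 80.0 kcal/mol for the barrier came out 15.9 kcal/mol too low.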